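Start with what is on the page. The diene `[CH2:7]=[CH:9][C:4](=[CH2:3])CC` has a chain of four carbons, C3, C4, C9 and C7, with C3 and C7 as its two methylene ends. The ethyl group stands on C4, an inner carbon right next to C3, and C9 carries only a hydrogen. One end of the diene is therefore marked by the ethyl group and the other is bare. The partner `O=C1[CH:2]=[CH:1]C(=O)O1` is a five-membered anhydride ring with a carbon-carbon double bond, C2-C1, between its two carbonyl groups. C1 and C2 each hold one hydrogen, and each is bonded directly to a carbonyl carbon. As drawn, this partner looks the same from either end.

Join the ends and the connections are settled. C7-C2 forms and C3-C1 forms, two new bonds that close a ring of six atoms. In the same step C2-C1 drops to a single bond, C4-C3 drops to a single bond, C7-C9 drops to a single bond and C9-C4 rises to a double bond. No other bond of the anhydride ring changes, and none of the bonds of the ethyl group changes either. With its labels, the exo version of the change is `CC[C:4]([CH:9]=[CH2:7])=[CH2:3].O=C1OC(=O)[CH:1]=[CH:2]1>>CC[C:4]1=[CH:9][CH2:7][C@H:2]2C(=O)OC(=O)[C@H:1]2[CH2:3]1`.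

Both paths make exactly these bonds. What separates them is the name each goes by, exo or endo, for the same ring of six reacting atoms at the transition state. The two products, `CC[C:4]1=[CH:9][CH2:7][C@H:2]2C(=O)OC(=O)[C@H:1]2[CH2:3]1` from the exo path and `CC[C:4]1=[CH:9][CH2:7][C@@H:2]2C(=O)OC(=O)[C@@H:1]2[CH2:3]1` from the endo path, have the same connections and are mirror images; the hand drawn at C1 and C2 is arbitrary, as each path gives both enantiomers.

From the structures alone, the forecaster reasoned that the endo path would profit from overlap between the anhydride carbonyls and the inner diene carbons C4 and C9. The forecaster judged that the ethyl group on C4 would stay too remote from the carbonyl oxygens to overturn this preference. The forecaster expected that the endo transition state would lie below the exo one, with that overlap as the deciding factor. It guessed a size for the gap as well.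

A word on the energies: the level is ωB97M-V/def2-TZVP//B3LYP-D3(BJ)/def2-SVP in the gas phase and the energies are given in electronic energy, unless something else is named; a barrier is counted from the separated molecules. Now the two barriers. The blind forecast that the endo path would have the lower barrier holds: the barrier in electronic energy above the separated molecules at ωB97M-V/def2-TZVP//B3LYP-D3(BJ)/def2-SVP in the gas phase on the endo path, 11.1 kcal/mol, is lower than that on the exo path, 14.3 kcal/mol. The blind forecast of 1.5 kcal/mol for the gap by which the endo path would lie below the other, both barriers taken in electronic energy above the separated molecules at ωB97M-V/def2-TZVP//B3LYP-D3(BJ)/def2-SVP in the gas phase, came out 1.7 kcal/mol too small, which counts as a hit.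

Set next to each other, the barrier in electronic energy above the separated molecules at ωB97M-V/def2-TZVP//B3LYP-D3(BJ)/def2-SVP in the gas phase of the exo path lies 3.2 kcal/mol above that of the endo path. On that count, the endo path is favoured over the exo path, of the paths computed.

How far have the two new bonds come at each transition state? For these measures, bond orders are Wiberg bond orders in the IAO basis and charges are IAO charges, at B3LYP-D3(BJ)/def2-SVP. Take the exo path to begin with: at the exo transition state, C3-C1 and C7-C2 are about equally far along. On the endo side, at the endo transition state, C3-C1 and C7-C2 are about equally far along.

Where do the two saddle points stand along their paths? The transition state is early in both paths.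

The next question is what the bonds and the atoms are doing at those two saddle points. The two paths are about the same in the mean share of their change in bond order that the two forming bonds have made, the charge on C7, the charge on C3, the charge on C2, the charge on C1 and the synchronicity, all at the transition state.

Now the whole change, from the separate partners to the finished ring. For that overall change, the reaction energy in electronic energy between the separate, relaxed molecules of the two sides at ωB97M-V/def2-TZVP//B3LYP-D3(BJ)/def2-SVP in the gas phase on the endo path, -49.5 kcal/mol, is lower than that on the exo path, -47.3 kcal/mol. Since both paths give the same racemic product, this gap can only come from the conformers computed.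

One more pair of barriers remains, from the method that supplied the structures. The barrier in electronic energy above the separated molecules at B3LYP-D3(BJ)/def2-SVP in the gas phase on the exo path, 7.5 kcal/mol, is higher than that on the endo path, 3.8 kcal/mol.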